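`C[CH2:7][C@H:9](CC(F)F)[N+:6](C)(C)[O-:2]`

One position varies in this series: the substituent on the methylene carbon bonded to C9. Four groups are tried there, difluoromethyl, formyl, ethyl and trifluoromethyl. The four reactants are `C[CH2:7][C@H:9](CC(F)F)[N+:6](C)(C)[O-:2]` for the difluoromethyl member, `C[CH2:7][C@H:9](CC=O)[N+:6](C)(C)[O-:2]` for the formyl member, `CCC[C@@H:9]([CH2:7]C)[N+:6](C)(C)[O-:2]` for the ethyl member and `C[CH2:7][C@@H:9](CC(F)(F)F)[N+:6](C)(C)[O-:2]` for the trifluoromethyl member. All four share one core. N6 bears a formal positive charge, two methyl groups and O2, and O2 bears a formal negative charge. C9 carries N6, one hydrogen, C7 and the methylene carbon that holds the varied group. C7 is a methylene carbon that ends in a methyl group, and H7 is one of its hydrogens.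

Drawn for the difluoromethyl member, the reaction is `C[CH2:7][C@H:9](CC(F)F)[N+:6](C)(C)[O-:2]>>C/[CH:7]=[CH:9]/CC(F)F.C[N:6](C)[OH:2]`. The same bonds change in every member. H7-O2 forms, H7-C7 breaks and C9-N6 breaks, while C7-C9 rises to a double bond. All of this happens in the same step, and the chain leaves as the alkene `C/C=C/CC(F)F`, here with the difluoromethyl group. The other product, `CN(C)O`, is the same molecule in all four members.

Where does the variation sit relative to these atoms? The varied group stands on neither reacting carbon. One methylene carbon lies between it and C9, and C7 lies on the other side of C9. None of the bonds that form or break belongs to the varied group, and none belongs to the methylene carbon that holds it.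

As drawn, the four groups fall into three kinds. Difluoromethyl and trifluoromethyl both attach through a carbon that bears fluorine, two atoms of it in the one and three in the other. The formyl group attaches through a carbon with a double bond to oxygen. The ethyl group holds carbon and hydrogen alone.

Several questions are open. How high is the barrier for each member? Does the reaction energy change from member to member along with it? How far have the bonds come at the transition state, and do the groups make a difference there? What charge does C9 carry at that point?

For the energies, the level is ωB97M-V/def2-TZVP//B3LYP-D3(BJ)/def2-SVP in the gas phase, the energies are given in electronic energy and a barrier is counted from the reactant at its lowest located minimum, unless something else is named. For the climb to the saddle point, in rising order of the barrier in electronic energy above the reactant at its lowest located minimum at ωB97M-V/def2-TZVP//B3LYP-D3(BJ)/def2-SVP in the gas phase: the ethyl member, 26.5 kcal/mol, and the difluoromethyl member, 26.6 kcal/mol, and the trifluoromethyl member, 26.7 kcal/mol, about the same; the formyl member, 29.4 kcal/mol. The spread across the series comes to a range of 2.9 kcal/mol between the lowest and the highest value of the barrier in electronic energy above the reactant at its lowest located minimum at ωB97M-V/def2-TZVP//B3LYP-D3(BJ)/def2-SVP in the gas phase in the series. Beside it stands a range of 4.4 kcal/mol between the lowest and the highest value of the barrier in electronic energy above the reactant at its lowest located minimum at B3LYP-D3(BJ)/def2-SVP in the gas phase in the series.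

The reaction energy is the next quantity to take up. It compares the reactant with the alkene and the second product, each as a separate molecule. In rising order of the reaction energy in electronic energy between the separate, relaxed molecules of the two sides at ωB97M-V/def2-TZVP//B3LYP-D3(BJ)/def2-SVP in the gas phase: the trifluoromethyl member, 2.6 kcal/mol, and the difluoromethyl member, 3.3 kcal/mol, and the ethyl member, 3.4 kcal/mol, about the same; the formyl member, 6.0 kcal/mol.

How the bonds stand at the saddle point is a separate question, and it needs a convention: the charges are IAO charges and the bond orders are of Wiberg's kind, in the IAO basis, at B3LYP-D3(BJ)/def2-SVP. The calculation finds that the transition state is central in all four members. The hydrogen in transit between carbon and oxygen is the place to begin, and H7-C7 and H7-O2 are about equally far along at the transition state of the formyl member. In figures, H7-O2 stands at 47% of its change in bond order at the transition state of the formyl member, and H7-C7 stands at 49% of its change in bond order. The bond to nitrogen is a separate matter: C9-N6 stands at 58% of its change in bond order.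

The ethyl group holds carbon and hydrogen alone, and at the transition state of the ethyl member, H7-C7 and H7-O2 are about equally far along. For the bond to nitrogen, C9-N6 stands at 59% of its change in bond order at the transition state of the ethyl member.

The two groups that bear fluorine remain. H7-C7 and H7-O2 are about equally far along at the transition state of the difluoromethyl member, and C9-N6 stands at 57% of its change in bond order at the transition state of the difluoromethyl member. H7-C7 and H7-O2 are about equally far along at the transition state of the trifluoromethyl member, and C9-N6 stands at 58% of its change in bond order at the transition state of the trifluoromethyl member.

What do the distances themselves look like? The optimised structures carry lengths of 1.31 Å for H7-C7 and 2.13 Å for C9-N6 at the transition state of the difluoromethyl member, next to lengths of 1.31 Å for H7-C7 and 2.14 Å for C9-N6 at the transition state of the formyl member. The remaining two structures have lengths of 1.31 Å for H7-C7 and 2.14 Å for C9-N6 at the transition state of the ethyl member, and lengths of 1.30 Å for H7-C7 and 2.14 Å for C9-N6 at the transition state of the trifluoromethyl member.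

The last question concerns C9, the reacting carbon nearest to the varied group. In the computed charges, the saddle points hold -0.07 e on C9 at the transition state of the difluoromethyl member, and -0.07 e on C9 at the transition state of the formyl member. The other two hold -0.05 e on C9 at the transition state of the ethyl member, and -0.07 e on C9 at the transition state of the trifluoromethyl member.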